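How far does the barrier of this allyl shift move when an ethyl group on the ring is replaced by a methoxy group?

Let us begin with the drawings: `[CH2:3]=[CH:12][CH2:8][O:6][c:1]1[cH:2][cH:4][cH:5]cc1OC` is the methoxy member and `[CH2:3]=[CH:12][CH2:8][O:6][c:1]1[cH:2][cH:4][cH:5]c[c:10]1CC` is the ethyl member. In both, the ring carbon C1 carries the oxygen O6, and O6 carries the allyl chain C8, C12, C3. C1 has two ring neighbours. One is C2, which bears only hydrogen. The other bears the varied group, and in the ethyl member that carbon is labelled C10. The group thus sits next to C1 and meta to C2. Now compare reactant and product as drawn: C2-C3 forms, O6-C8 breaks, C1-O6 rises to a double bond, C8-C12 rises to a double bond and C12-C3 drops to a single bond. The varied group stands on no atom of the bond that forms or the bond that breaks.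

What could one say before any calculation? The forecaster reasoned that neither group could feed electrons into C2 from its meta position. The forecaster expected the methoxy lone pair to donate into the forming enone system. It thought the ethyl group would offer only weak donation. The methoxy oxygen would also compete with O6 in the reactant and should raise that reactant slightly. The forecaster concluded that the methoxy member would have the lower barrier and that the gap would stay limited since the group would not be conjugated directly to C2.

Barriers are counted from the reactant at its lowest located minimum; unless something else is named they are given in electronic energy, in the gas phase, at ωB97M-V/def2-TZVP//B3LYP-D3(BJ)/def2-SVP. On the direction of the change, the blind forecast that the methoxy member would have the lower barrier holds: the barrier in electronic energy above the reactant at its lowest located minimum at ωB97M-V/def2-TZVP//B3LYP-D3(BJ)/def2-SVP in the gas phase for the ethyl member, 39.5 kcal/mol, is higher than that for the methoxy member, 38.0 kcal/mol. In the calculation, the barrier in electronic energy above the reactant at its lowest located minimum at ωB97M-V/def2-TZVP//B3LYP-D3(BJ)/def2-SVP in the gas phase of the methoxy member lies 1.5 kcal/mol below that of the ethyl member. The blind forecast of 1.5 kcal/mol for the gap by which the methoxy member would lie below the other, both barriers taken in electronic energy above the reactant at its lowest located minimum at ωB97M-V/def2-TZVP//B3LYP-D3(BJ)/def2-SVP in the gas phase, came out exactly right, which counts as a hit.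

Your next stop is the transition state of each member. Charges are IAO charges and bond orders are Wiberg bond orders in the IAO basis, at B3LYP-D3(BJ)/def2-SVP. The varied group stands next to C1, and C1 carries O6. The bond to ask about next is therefore O6-C8, and then C2-C3. At the transition state of the methoxy member, O6-C8 is further along than C2-C3, and at the transition state of the ethyl member, C2-C3 is less advanced than O6-C8. Setting the members side by side, the two members are about the same in the share of its change in bond order that C2-C3 has made, the share of its change in bond order that O6-C8 has made, the charge on C2, the charge on C8 and the charge on C3, all at the transition state. On O6 itself, the charge on O6 at the transition state of the ethyl member, -0.46 e, is more negative than that at the transition state of the methoxy member, -0.43 e. Along the path, the transition state is central in both members.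

Where does the step end? The products are `[CH2:8]=[CH:12][CH2:3][C@H:2]1[CH:4]=[CH:5]C=C(OC)[C:1]1=[O:6]` and `[CH2:8]=[CH:12][CH2:3][C@H:2]1[CH:4]=[CH:5]C=[C:10](CC)[C:1]1=[O:6]`, ring ketones with the allyl chain on C2. The reaction energy in electronic energy between the separate, relaxed molecules of the two sides at ωB97M-V/def2-TZVP//B3LYP-D3(BJ)/def2-SVP in the gas phase for the ethyl member, 7.9 kcal/mol, and that for the methoxy member, 7.7 kcal/mol, are about the same.

Last comes the same pair of barriers from the level used for the geometries: the barrier in electronic energy above the reactant at its lowest located minimum at B3LYP-D3(BJ)/def2-SVP in the gas phase for the ethyl member, 33.5 kcal/mol, is higher than that for the methoxy member, 32.0 kcal/mol.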